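On the left of `c1ccc(-c2cccc[n:1]2)cc1.[CH2:8]1[O:5][O:7]1>>c1ccc(-c2cccc[n+:1]2[O-:5])cc1.[CH2:8]=[O:7]`, a phenyl group sits on one ring carbon next to N1, the other ring carbon next to N1 carries a hydrogen, and the partner is a three-membered ring of C8, O5 and O7, with two hydrogens on C8. As drawn, from left to right, this step is an oxidation of a pyridine at nitrogen to its N-oxide by a dioxirane. Read across the arrow, O5 passes from the three-membered ring onto N1: the new bond N1-O5 forms, O5-O7 breaks and O5-C8 breaks. O7-C8 rises to a double bond, so C8 and O7 leave as `C=O`, and on the right N1 bears a positive formal charge and O5 a negative one. The drawing says nothing about energy. How high does the saddle point lie above the separated molecules, how much energy does the step release, and how far do these numbers differ from one level to another? The saddle point and the minima on both sides were optimised at B3LYP-D3(BJ)/def2-SVP, and each other level named below is a single point on those geometries. Here the level is B3LYP-D3(BJ)/def2-SVP in the gas phase, energies are told in electronic energy and a barrier is measured from the separated molecules, save where something else is named. The climb to the saddle point comes out as a barrier of 8.9 kcal/mol at B3LYP-D3(BJ)/def2-SVP in the gas phase, in electronic energy, above the separated molecules. For the whole step the calculation finds a reaction energy of -32.2 kcal/mol at B3LYP-D3(BJ)/def2-SVP in the gas phase, in electronic energy, between the separate, relaxed molecules of the two sides. The basis set is the next thing to vary. What does B3LYP-D3(BJ)/6-31G(d) give on those structures? Its single point yields a barrier of 8.5 kcal/mol at B3LYP-D3(BJ)/6-31G(d)//B3LYP-D3(BJ)/def2-SVP in the gas phase, in electronic energy, above the separated molecules. For the whole step it returns a reaction energy of -28.4 kcal/mol at B3LYP-D3(BJ)/6-31G(d)//B3LYP-D3(BJ)/def2-SVP in the gas phase, in electronic energy, between the separate, relaxed molecules of the two sides. With B3LYP-D3(BJ)/def2-SVP as the reference, B3LYP-D3(BJ)/6-31G(d)//B3LYP-D3(BJ)/def2-SVP moves the barrier, counted from the separated molecules, by no more than 0.4 kcal/mol, in electronic energy in the gas phase: the two values count as about the same. Next comes another functional with another basis set, ωB97M-V/def2-TZVP. What does this level make of the saddle point and of the whole step? Its single point yields a barrier of 19.7 kcal/mol at ωB97M-V/def2-TZVP//B3LYP-D3(BJ)/def2-SVP in the gas phase, in electronic energy, above the separated molecules. For the whole step it returns a reaction energy of -25.5 kcal/mol at ωB97M-V/def2-TZVP//B3LYP-D3(BJ)/def2-SVP in the gas phase, in electronic energy, between the separate, relaxed molecules of the two sides. With B3LYP-D3(BJ)/def2-SVP as the reference, ωB97M-V/def2-TZVP//B3LYP-D3(BJ)/def2-SVP gives a barrier, counted from the separated molecules, that is 10.8 kcal/mol higher, in electronic energy in the gas phase.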